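Which bonds have to be made here, and which broken? You can read them off the reaction as drawn: `O=c1o[c:5](-c2ccccc2)[cH:2][cH:6][cH:7]1.CC(=O)[C:4]#[CH:3]>>CC(=O)[C:4]1=[CH:3][C@@:5]2(c3ccccc3)OC(=O)[C@@H:7]1[CH:6]=[CH:2]2`. The step drawn here, read from left to right, is a Diels-Alder reaction of a 2-pyrone with an alkyne.

Two bonds form, C7-C4 and C5-C3, and none breaks. What are you starting from? The pyrone, `O=c1[cH:7][cH:6][cH:2][c:5](-c2ccccc2)o1`, is a six-membered ring of five carbons and one oxygen. The ring oxygen stands between the carbonyl carbon and C5. Walk round from C5 and you meet C2, C6 and C7, and then you are back at the carbonyl carbon. C5 bears a phenyl group, while C2, C6 and C7 each bear one hydrogen. As drawn, the double bonds of the ring carbons are C5-C2 and C6-C7, with C2-C6 as the single bond between them.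

The alkyne, `[CH:3]#[C:4]C(C)=O`, has its triple bond between C4 and C3. C3 bears a hydrogen and C4 bears an acetyl group.

Which end of the alkyne meets which end of the pyrone? You see that C3, the end with the hydrogen, joins C5, the carbon with the phenyl group. C4, the end with the acetyl group, joins C7, the neighbour of the carbonyl carbon. Within the pyrone, C2-C5 drops to a single bond, C7-C6 drops to a single bond, and C6-C2 rises to a double bond. C4-C3, a triple bond in the alkyne, is a double bond in the product.

That product, `CC(=O)[C:4]1=[CH:3][C@:5]2(c3ccccc3)[CH:2]=[CH:6][C@H:7]1C(=O)O2`, has a new six-membered ring of the carbons C7, C4, C3, C5, C2 and C6, bridged between C5 and C7 by the ring oxygen and the carbonyl carbon. C5 now bears the phenyl group, the ring oxygen, C2 and C3. C7 bears its hydrogen, the carbonyl carbon, C6 and C4.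

On geometries from B3LYP-D3(BJ)/def2-SVP throughout: electronic energies in the gas phase, with barriers from the separated molecules. +3.2 kcal/mol: by so much this step's barrier moves from B3LYP-D3(BJ)/def2-SVP, 15.3 kcal/mol, to ωB97M-V/def2-TZVP, 18.5 kcal/mol. Among the 163 steps of its class computed alike the median move is +4.7 kcal/mol; between +4.0 kcal/mol and +7.1 kcal/mol lie eight of ten: this step lies under the lower end of that span. Add the class's median to a barrier at B3LYP-D3(BJ)/def2-SVP: in eight of ten or more of these steps the sum lay within 2.4 kcal/mol of the barrier at ωB97M-V/def2-TZVP; on a next step of the class allow for as much. On this step itself 15.3 kcal/mol with the median added gives 20.0 kcal/mol, 1.5 kcal/mol from the 18.5 kcal/mol at ωB97M-V/def2-TZVP: within that allowance; the allowance is the longer of the span's two sides, so a step beyond the span's nearer end can still lie within the allowance; taken as it is, the barrier at B3LYP-D3(BJ)/def2-SVP misses that at ωB97M-V/def2-TZVP by 3.2 kcal/mol; this step is one of the 163 steps counted.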